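In `Fc1ccc([C:5]#[N+:9][CH2-:3])cc1.C[N:4]=[CH2:8]>>C[N:4]1[CH2:3][N:9]=[C:5](c2ccc(F)cc2)[CH2:8]1` the bonds to be made are C5-C8 and C3-N4, and no bond has to be broken outright. The step drawn here, read from left to right, is a 1,3-dipolar cycloaddition of a nitrile ylide to an imine. Partner A is `[CH2-:3][N+:9]#[C:5]c1ccc(F)cc1`, which bears C3, C5 and N9, and partner B is `[CH2:8]=[N:4]C`, which bears N4 and C8.

Reading the drawing of partner A, C5 carries the fluorophenyl group and is triple-bonded to N9, which carries the formal positive charge. N9 is joined to C3, a methylene end with the formal negative charge. In partner B, N4 carries a methyl group and is double-bonded to C8, the other methylene end. The product holds a five-membered ring. On the way there C8-N4 drops to a single bond and C5-N9 drops to a double bond. C3-N9 is drawn as a single bond on both sides of the arrow, and its order at the saddle point is an open matter.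

Several questions arise from these structures. Do both new bonds belong to one event? How far has each come at the saddle point? Which partner gives up electrons, and what does bending each partner into shape cost?

The geometry comes first: the optimised transition state has C5-C8 at 2.33 Å and C3-N4 at 2.37 Å at the transition state, while the product end has C5-C8 measuring 1.52 Å at the product end of the path and C3-N4 measuring 1.46 Å. Bond orders carry the next part of the argument, and by bond order is meant the Wiberg bond order in the IAO basis, by charge the IAO charge, at B3LYP-D3(BJ)/def2-SVP. The saddle point shows C5-C8 with a bond order of 0.29 at the transition state and C3-N4 with a bond order of 0.23. In the same structure two of the remaining bonds stand as C8-N4 with a bond order of 1.70 and C3-N9 with a bond order of 1.52. On average the two forming bonds stand at 26% of their change in bond order. The saddle point is early. Along the path the bonds change in one stage, and along the path C5-C8 and C3-N4 change together.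

What of the electrons? Of the two frontier-orbital pairings, does one stand out? The gap from the HOMO of partner A to the LUMO of partner B at B3LYP-D3(BJ)/def2-SVP, 5.3 eV, and the gap from the HOMO of partner B to the LUMO of partner A at B3LYP-D3(BJ)/def2-SVP, 5.3 eV, are about the same. The charges give the direction: partner A has given up 0.14 e of charge at the transition state, and partner B has taken up 0.14 e of charge at the transition state.

How high is the climb? The level is ωB97M-V/def2-TZVP//B3LYP-D3(BJ)/def2-SVP in the gas phase and the energies are given in enthalpy, unless something else is named; a barrier is counted from the separated molecules. For this step the calculation gives a barrier of 6.0 kcal/mol in enthalpy above the separated molecules at ωB97M-V/def2-TZVP//B3LYP-D3(BJ)/def2-SVP in the gas phase.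

What does it cost to bend each partner into shape? The electronic distortion energy of partner A at B3LYP-D3(BJ)/def2-SVP in the gas phase, 11.4 kcal/mol, is larger than that of partner B, 4.6 kcal/mol. The 11.4 kcal/mol of electronic energy to distort partner A, the 4.6 kcal/mol of electronic energy to distort partner B and the electronic interaction energy of -13.5 kcal/mol between them add up to the barrier of 2.5 kcal/mol in electronic energy above the separated molecules at B3LYP-D3(BJ)/def2-SVP in the gas phase.

Where does the step end? The computed balance between the two sides is a reaction energy in enthalpy between the separate, relaxed molecules of the two sides at ωB97M-V/def2-TZVP//B3LYP-D3(BJ)/def2-SVP in the gas phase that comes to -65.3 kcal/mol.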